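The forecaster's first thought on seeing the structures was a question: which bonds would have to move? The step is drawn as `O=[N+]([O-])c1ccc([C:3]([S:6][CH2:7][CH:5]=[CH2:8])=[CH2:9])cc1>>O=[N+]([O-])c1ccc([C:3](=[S:6])[CH2:9][CH2:8][CH:5]=[CH2:7])cc1`.

On the left, C3 carries the nitrophenyl ring, S6 and a double bond to C9, and S6 holds the allyl chain through C7. On the right, C3 is double-bonded to S6, and C9 is joined to C8. Read off the drawing, S6-C7 breaks and C9-C8 forms, while C3-S6 rises to a double bond, C9-C3 drops to a single bond, C7-C5 rises to a double bond and C5-C8 drops to a single bond. As drawn, from left to right, this step is a Claisen-type [3,3]-sigmatropic rearrangement of an allyl vinyl or allyl aryl ether, sulfide or amine. The reacting atoms form a ring of six atoms in a boat: they lie roughly as in the boat form of cyclohexane.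

How high should the barrier be? The forecaster judged a boat arrangement to be disfavoured, and it expected that to add to the barrier. The forecaster reasoned that a weak carbon-sulfur bond and a readily formed thiocarbonyl should ease the step. It expected the nitrophenyl ring on C3 to help as well, through conjugation with the developing thiocarbonyl. The forecaster concluded that these effects would balance at one definite figure.

How long should the two changing bonds be at the saddle point? The forecaster expected a stretched S6-C7, since a sulfur bond would be long from the outset and would break early. For C9-C8 it expected a distance typical of a carbon-carbon bond being made in a pericyclic step.

Where on the path should the saddle point lie? The forecaster reasoned that bond breaking and bond making should both be roughly half accomplished. It judged that the step should be only mildly exothermic. The forecaster concluded that the transition state should be central.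

Now the height of the climb. What follows is electronic energy with zero-point energy at ωB97M-V/def2-TZVP on geometries from B3LYP-D3(BJ)/def2-SVP in the gas phase, with each barrier counted from the minimum at the reactant end of the path, wherever nothing else is named. The calculation gives a barrier of 30.0 kcal/mol at ωB97M-V/def2-TZVP//B3LYP-D3(BJ)/def2-SVP in the gas phase, in electronic energy with zero-point energy, above the minimum at the reactant end of the path. The blind forecast of 29.0 kcal/mol for the barrier in electronic energy with zero-point energy above the minimum at the reactant end of the path at ωB97M-V/def2-TZVP//B3LYP-D3(BJ)/def2-SVP in the gas phase was 1.0 kcal/mol too low, which counts as a hit. The two ends of the step are separated by a reaction energy of -1.1 kcal/mol at ωB97M-V/def2-TZVP//B3LYP-D3(BJ)/def2-SVP in the gas phase, in electronic energy with zero-point energy, between the minima at the two ends of the path.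

Next, the distances. The computed path has S6-C7 measuring 1.85 Å at the reactant end of the path and S6-C7 measuring 2.41 Å at the transition state. The forecast of 2.45 Å for S6-C7 was 0.04 Å too long, which counts as a hit. For the new bond it has C9-C8 measuring 1.55 Å at the product end of the path and C9-C8 measuring 2.21 Å at the transition state. The forecast of 2.30 Å for C9-C8 was 0.09 Å too long, which counts as a hit.

What happens to the electrons on sulfur? A convention comes in here: the bond orders are of Wiberg's kind, in the IAO basis and the charges are IAO charges, at B3LYP-D3(BJ)/def2-SVP. The calculation assigns a charge of 0.11 e on S6 at the reactant end of the path and a charge of -0.06 e on S6 at the transition state.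

And how far have the bonds come at the saddle point? The optimised structure has an S6-C7 bond order of 0.42 and a C9-C8 bond order of 0.39. Around C3 it has a C3-S6 bond order of 1.35 and a C9-C3 bond order of 1.46. Around C5 it has a C7-C5 bond order of 1.47 and a C5-C8 bond order of 1.46. In terms of progress, S6-C7 stands at 56% of its change in bond order, and C9-C8 stands at 40% of its change in bond order. On average the two forming and breaking bonds stand at 48% of their change in bond order, and the saddle point has a synchronicity of 0.83 at the transition state. Along the path the bonds change in one stage. The blind forecast that the transition state would be central holds: the saddle point is central.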